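The reaction: `CCC(=O)[C@H:6]1[C:3](=O)[O:1][C:4]1=C(C)C>>CCC(=O)[CH:6]=[C:4]=C(C)C.O=[C:3]=[O:1]`. The step drawn here, read from left to right, is a loss of carbon dioxide from a 4-alkylidene beta-lactone to an allene.

Two bonds have to break: C6-C3 breaks and O1-C4 breaks. They are opposite edges of the ring and share no atom. Nothing new forms between atoms that were apart in the reactant: C6-C4 rises to a double bond, and C3-O1 rises to a double bond, each between two atoms already joined.

The reactant is `CCC(=O)[C@H:6]1[C:3](=O)[O:1][C:4]1=C(C)C`. Its four-membered ring runs from C6 to C3, on to O1, on to C4 and back to C6. C3 is a carbonyl carbon: it holds a doubly bonded oxygen outside the ring and the ring oxygen O1, so the ring contains an ester group. C4 holds O1 and C6 in the ring, and outside the ring it carries a double bond to a carbon with two methyl groups. C6 is the one ring atom with a hydrogen. It is also the stereocentre of the molecule, and it carries a propanoyl group, a ketone carbonyl with an ethyl group on it. No bond inside the propanoyl group or the two methyl groups changes.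

The products are `CCC(=O)[CH:6]=[C:4]=C(C)C` and `O=[C:3]=[O:1]`. New in the allene is a run of two adjacent double bonds, from C6 through C4 to the carbon with the methyl groups: C4 now bears no oxygen, and C6 bears its hydrogen and the propanoyl group, with no stereo mark drawn. C3 and O1 leave with the carbonyl oxygen as carbon dioxide, in which C3 bears two doubly bonded oxygens.

Barriers from the reactant at its lowest located minimum, in electronic energy, in the gas phase, on geometries optimised at B3LYP-D3(BJ)/def2-SVP. 40.3 kcal/mol at B3LYP-D3(BJ)/def2-SVP, 36.6 kcal/mol at B3LYP-D3(BJ)/def2-TZVP: this step's barrier moves by -3.7 kcal/mol between the two. In its class, 39 steps computed alike, the same change comes to -3.7 kcal/mol in the median and to between -4.1 kcal/mol and -3.1 kcal/mol in eight of ten: this step lies inside that span. In eight of ten or more of these steps the class's median, added to the barrier at B3LYP-D3(BJ)/def2-SVP, gave the barrier at B3LYP-D3(BJ)/def2-TZVP to within 0.6 kcal/mol: on a next step of the class computed alike allow for that much. For this step the sum is 36.6 kcal/mol and the barrier at B3LYP-D3(BJ)/def2-TZVP 36.6 kcal/mol: 0.0 kcal/mol apart, within the allowance; without the median added the miss is 3.7 kcal/mol; this step is itself among the 39 steps counted. B3LYP-D3(BJ)/def2-TZVP puts this step's barrier too low: on the same geometries ωB97M-V/def2-TZVP gives 43.9 kcal/mol.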